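`CC(=O)[N-:4][N+:7](C)=[CH2:3].CO[C:2]#[CH:6]`

As drawn, an acetyl group stands on N4, a methyl group on N7 and a methoxy group on C2, while C3 is a methylene end and C6 carries one hydrogen: `CC(=O)[N-:4][N+:7](C)=[CH2:3].CO[C:2]#[CH:6]>>CO[C:2]1=[CH:6][N:4](C(C)=O)[N:7](C)[CH2:3]1`. As drawn, from left to right, this step is a 1,3-dipolar cycloaddition of an azomethine imine to an alkyne.

The azomethine imine is built on three atoms in a row: N4, N7 and C3. N7 stands in the middle and is bonded to both ends. It bears the formal positive charge and the methyl group, and it is joined to C3 by a double bond and to N4 by a single bond. N4 bears the formal negative charge, and its acetyl group places a carbonyl carbon directly beside it. C3 bears two hydrogens and no other substituent. The alkyne is a neutral molecule with a triple bond between C2 and C6. The oxygen of the methoxy group is attached directly to C2, and C6 is the terminal carbon.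

The reaction joins the two ends of the three-atom unit to the two alkyne carbons, and the drawn pairing is specific. Two bonds form. C3-C2 is a new bond, between the methylene end and the carbon bearing the methoxy group. N4-C6 is a new bond, between the nitrogen bearing the acetyl group and the carbon bearing the hydrogen. In the same step, C3-N7 drops to a single bond and C2-C6 drops to a double bond.

What is new in `CO[C:2]1=[CH:6][N:4](C(C)=O)[N:7](C)[CH2:3]1` is a five-membered ring of three carbons and two nitrogens, with a double bond between C2 and C6 and no formal charge on N4 or N7.

B3LYP-D3(BJ)/def2-SVP, gas phase, for energies, geometries and harmonic frequencies alike; in this class two molecules meet at the saddle point, and both barriers count from the separated molecules. Zero-point energy is what a molecule's vibrations keep at absolute zero; a barrier takes in its change from starting point to saddle point. This reaction's barrier: 8.2 kcal/mol in electronic energy, 9.0 kcal/mol with zero-point energy; the correction is +0.8 kcal/mol. 54 reactions of the class are counted: their median correction is +1.0 kcal/mol, and four of five run from +0.7 kcal/mol to +1.2 kcal/mol. What to try on a further reaction of the class: add 1.0 kcal/mol, allow a margin of 0.3 kcal/mol; at least four cases in five stayed inside that. 8.2 kcal/mol plus 1.0 kcal/mol makes 9.2 kcal/mol; computed: 9.0 kcal/mol; the gap, 0.2 kcal/mol, lies inside the margin.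

How often such an estimate holds was counted on some computed cases of the class; for further cases it may hold less often.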